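`CC(C)(C)O[C@:7]1(C)[C:5](C)=[CH:9][C:6]1=O`

Start with what the drawing hands you. The reactant holds a ring of four carbon atoms. C7 carries a methyl group and a tert-butoxy group, and its neighbour C6 is the carbonyl carbon. On the other side of the ring, C5 carries a methyl group and C9 carries one hydrogen, with a double bond between those two. Here is the step as drawn: `CC(C)(C)O[C@:7]1(C)[C:5](C)=[CH:9][C:6]1=O>>CC(C)(C)O/[C:7](C)=[C:5](\C)[CH:9]=[C:6]=O`. Which bond breaks? C6-C7, the bond between the carbonyl carbon and the carbon that bears the tert-butoxy group. What else do you see on the right-hand side? The ring is gone, C6-C9 rises to a double bond, C5-C7 rises to a double bond, and C9-C5 drops to a single bond. Both groups on C7 and the methyl group on C5 stay on their carbons.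

As drawn, from left to right, this step is an electrocyclic ring opening of a cyclobutenone to a vinylketene.

Now the questions for you. How high is the barrier? From which point is it counted? What do other levels of theory make of the same structures? Where does the step end in energy?

Let us fix the convention: the level here is ωB97M-V/def2-TZVP//B3LYP-D3(BJ)/def2-SVP in the gas phase and the kind of energy electronic energy, save where another is named; a barrier is measured from the reactant at its lowest located minimum. The step has a barrier in electronic energy above the reactant at its lowest located minimum at ωB97M-V/def2-TZVP//B3LYP-D3(BJ)/def2-SVP in the gas phase that comes to 26.4 kcal/mol. You can also start the count on this very path, and then the step has a barrier in electronic energy above the minimum at the reactant end of the path at ωB97M-V/def2-TZVP//B3LYP-D3(BJ)/def2-SVP in the gas phase that comes to 26.4 kcal/mol.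

Now keep the structures and change the level. What does each one give? Keeping the structures of the saddle point and of the minima on both sides as B3LYP-D3(BJ)/def2-SVP gave them, the barrier in electronic energy above the reactant at its lowest located minimum in the gas phase is 23.3 kcal/mol at B3LYP-D3(BJ)/def2-SVP, 24.4 kcal/mol at B3LYP/6-31G(d), 25.6 kcal/mol at M06-2X/6-311+G(d,p) and 26.4 kcal/mol at ωB97M-V/def2-TZVP. How far does each move from the level of the geometries? With B3LYP-D3(BJ)/def2-SVP as the reference, B3LYP/6-31G(d)//B3LYP-D3(BJ)/def2-SVP gives a barrier, counted from the reactant at its lowest located minimum, that is 1.1 kcal/mol higher, in electronic energy in the gas phase. With B3LYP-D3(BJ)/def2-SVP as the reference, M06-2X/6-311+G(d,p)//B3LYP-D3(BJ)/def2-SVP gives a barrier, counted from the reactant at its lowest located minimum, that is 2.3 kcal/mol higher, in electronic energy in the gas phase.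

Last question: where does the step lead? The calculation finds a reaction energy in electronic energy between the minima at the two ends of the path at ωB97M-V/def2-TZVP//B3LYP-D3(BJ)/def2-SVP in the gas phase that comes to 0.7 kcal/mol. It also finds a reaction energy in electronic energy between the minima at the two ends of the path at B3LYP-D3(BJ)/def2-SVP in the gas phase that comes to -1.0 kcal/mol.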